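In `CC/[C:8]([CH:5]=[CH2:6])=[CH:9]/[CH:3]=[C:1]=O>>CC[C:8]1=[CH:5][CH2:6][C:1](=O)[CH:3]=[CH:9]1`, one bond has to be made, C1-C6, and none has to be broken outright. As drawn, from left to right, this step is a six-electron ring closure of a dienylketene to a cyclohexa-2,4-dienone.

The reactant, `[CH2:6]=[CH:5]/[C:8](=[CH:9]\[CH:3]=[C:1]=O)CC`, is an open chain of six carbons, running C1, C3, C9, C8, C5, C6. At one end stands the ketene unit: C1 carries no hydrogen and is double-bonded both to oxygen and to C3. At the other end stands C6, a methylene end, double-bonded to C5. Between these two units lies the double bond joining C9 and C8. C3, C9 and C5 each carry one hydrogen. C8 carries no hydrogen and bears the ethyl group, the one substituent on the chain. As drawn, that central double bond has C3 and C5 on the same side and C3 and the ethyl group on opposite sides.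

The new bond C1-C6 joins the ketene carbon to the methylene end. The other five changes are changes of order along the chain. C1-C3 drops to a single bond and C3-C9 rises to a double bond. C9-C8 drops to a single bond and C8-C5 rises to a double bond. C5-C6 drops to a single bond. Each carbon of the chain carries the same number of hydrogens on both sides of the arrow, and no hydrogen moves.

The product, `CC[C:8]1=[CH:5][CH2:6][C:1](=O)[CH:3]=[CH:9]1`, has a new ring of six carbons, closed by C1-C6. C1 is now a ring ketone carbon, C6 is a ring methylene, and the ethyl group stays on C8.

Both barriers are electronic energies in the gas phase, counted from the reactant at its lowest located minimum, on geometries from B3LYP-D3(BJ)/def2-SVP. +1.4 kcal/mol: by so much this step's barrier moves from B3LYP-D3(BJ)/def2-SVP, 10.6 kcal/mol, to B3LYP-D3(BJ)/def2-TZVP, 12.0 kcal/mol. That move has a median of +1.3 kcal/mol in its class (63 steps computed alike) and runs from +0.9 kcal/mol to +1.7 kcal/mol in eight of ten: this step lies inside that span. What to allow for on a next step of this class computed alike: 0.4 kcal/mol around the barrier at B3LYP-D3(BJ)/def2-SVP with the class's median added, as in eight of ten or more of these steps. Held against this step: the sum, 11.9 kcal/mol, lies 0.1 kcal/mol from the barrier at B3LYP-D3(BJ)/def2-TZVP, 12.0 kcal/mol: inside the allowance.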